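Let us draw the two molecules side by side. Here is `c1ccc([N+:5](=[CH2:9])[O-:2])cc1`: a phenyl ring sits on N5, and N5 also carries O2 and the methylene carbon C9. The drawing puts a formal positive charge on N5 and a formal negative charge on O2. Next to it stands `Fc1ccccc1[C:1]#[CH:6]`: C1 of the triple bond bears the fluorophenyl ring, with the fluorine on the ring position next to the link, and C6 bears one hydrogen.

C9 and O2 stand at the two ends of one molecule, C1 and C6 at the two ends of the triple bond. Joining them end to end closes a ring of five atoms, and there are two ways to do it. On the substituted carbon at oxygen path, `c1ccc([N+:5](=[CH2:9])[O-:2])cc1.Fc1ccccc1[C:1]#[CH:6]>>Fc1ccccc1[C:1]1=[CH:6][CH2:9][N:5](c2ccccc2)[O:2]1`, C9-C6 forms and O2-C1 forms, and the product is `Fc1ccccc1C1=CCN(c2ccccc2)O1`. On the substituted carbon at carbon path, `c1ccc([N+:5](=[CH2:9])[O-:2])cc1.Fc1ccccc1[C:1]#[CH:6]>>Fc1ccccc1[C:1]1=[CH:6][O:2][N:5](c2ccccc2)[CH2:9]1`, C9-C1 forms and O2-C6 forms, and the product is `Fc1ccccc1[C:1]1=[CH:6][O:2][N:5](c2ccccc2)[CH2:9]1`. On both paths C9-N5 drops to a single bond and C1-C6 drops from a triple to a double bond. The two paths differ in which end of the triple bond meets O2.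

We need one convention for what comes next: by bond order is meant the Wiberg bond order in the IAO basis, by charge the IAO charge, at B3LYP-D3(BJ)/def2-SVP.

Now, what is open? How high is the barrier on each path, counted from the same two separate molecules? Do the two new bonds keep pace at each transition state? Do the charges on the reacting atoms differ between the two transition states?

Let us walk both paths to their saddle points. On each path the reacting atoms form a ring of five atoms at the transition state, and we ask where along the path that point comes. The transition state is early in both paths.

Now the heights. Energies are given in electronic energy at ωB97M-V/def2-TZVP//B3LYP-D3(BJ)/def2-SVP in the gas phase and a barrier is counted from the separated molecules, unless something else is named. Side by side, the barrier in electronic energy above the separated molecules at ωB97M-V/def2-TZVP//B3LYP-D3(BJ)/def2-SVP in the gas phase on the substituted carbon at oxygen path, 9.4 kcal/mol, and that on the substituted carbon at carbon path, 9.6 kcal/mol, are about the same. For the gap itself, the barrier in electronic energy above the separated molecules at ωB97M-V/def2-TZVP//B3LYP-D3(BJ)/def2-SVP in the gas phase of the substituted carbon at carbon path and that of the substituted carbon at oxygen path lie 0.2 kcal/mol apart, which counts as about the same. As for a verdict, the substituted carbon at oxygen path and the substituted carbon at carbon path lie too close to name a winner.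

We can still look inside the two transition states. Which of the new bonds has come further on each path? At the transition state of the substituted carbon at oxygen path, O2-C1 is less advanced than C9-C6. At the transition state of the substituted carbon at carbon path, O2-C6 and C9-C1 are about equally far along. Is there one number for this contrast? The synchronicity at the transition state of the substituted carbon at oxygen path, 0.67, is smaller than that at the transition state of the substituted carbon at carbon path, 0.99. The two paths are about the same in the mean share of their change in bond order that the two forming bonds have made and the charge on C9, all at the transition state.

What about the charges on the reacting atoms? The charge on O2 at the transition state of the substituted carbon at oxygen path, -0.45 e, is more negative than that at the transition state of the substituted carbon at carbon path, -0.42 e. The two carbons of the triple bond show -0.23 e on C6 at the transition state of the substituted carbon at oxygen path and 0.01 e on C1. The same two carbons show -0.09 e on C1 at the transition state of the substituted carbon at carbon path and -0.13 e on C6.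

And the two products? The reaction energy in electronic energy between the separate, relaxed molecules of the two sides at ωB97M-V/def2-TZVP//B3LYP-D3(BJ)/def2-SVP in the gas phase on the substituted carbon at oxygen path, -54.9 kcal/mol, and that on the substituted carbon at carbon path, -54.9 kcal/mol, are about the same. Last, back to the barriers: the barrier in electronic energy above the separated molecules at B3LYP-D3(BJ)/def2-SVP in the gas phase on the substituted carbon at carbon path, 4.4 kcal/mol, is higher than that on the substituted carbon at oxygen path, 2.6 kcal/mol.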